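`COC(=O)[N:9]=[N+:8]=[N-:4].N#CC[CH:6]=[CH2:1]>>COC(=O)[N:9]1[N:8]=[N:4][CH2:1][C@@H:6]1CC#N`

`COC(=O)[N:9]=[N+:8]=[N-:4].COC[CH:6]=[CH2:1]>>COC[C@@H:6]1[N:9](C(=O)OC)[N:8]=[N:4][CH2:1]1`

Each of the two reactions drawn here, read from left to right, is a 1,3-dipolar cycloaddition of an azide to an alkene.

Both reactions start from the same azide and meet a terminal alkene. The azide is a chain of three nitrogens, N9, N8 and N4, with a methyl ester group on N9, attached through its carbonyl carbon. Each alkene has a methylene end, C1, double-bonded to C6, and C6 carries one side chain. Two bonds form: N9-C6 and N4-C1. No bond is drawn as breaking outright. C6-C1 drops to a single bond, and N9-N8 drops to a single bond. The one group that is changed is the side chain on C6. In the cyanomethyl member, C6 bears a methylene carrying a cyano group. In the methoxymethyl member, C6 bears a methylene carrying a methoxy group. Either way the group stands directly on C6, an atom that gains a bond. Each product is a triazoline, a five-membered ring of N9, N8, N4, C1 and C6. The ester group stays on N9, N8 and N4 are joined by a double bond in the ring, and the side chain stays on C6.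

The energies in both media rest on the geometries optimised in the gas phase; a gap is called only where it is larger than 1.0 kcal/mol; the barriers are told in electronic energy, all of them at B3LYP-D3(BJ)/def2-SVP; both members' barriers are counted from the separated molecules. In the gas phase the calculation gives 11.7 kcal/mol for the cyanomethyl member and 10.6 kcal/mol for the methoxymethyl member: the two lie 1.1 kcal/mol apart, and the methoxymethyl member has the lower barrier. In a conductor-like polarizable continuum model of toluene the barrier is 12.8 kcal/mol for the cyanomethyl member and 11.6 kcal/mol for the methoxymethyl member; between the two lies a gap of 1.2 kcal/mol, the methoxymethyl member being the lower. The change from the gas phase to the conductor-like model of toluene moves the cyanomethyl member's barrier by +1.1 kcal/mol and the methoxymethyl member's by +1.0 kcal/mol: the gap (the methoxymethyl member's barrier less the cyanomethyl member's) goes from -1.1 kcal/mol to -1.2 kcal/mol and so moves by 0.1 kcal/mol. With 490 pairs of 505 reactions of this class counted, barriers move by 0.8 kcal/mol in the median, gaps by 0.3 kcal/mol, each taken without its sign; in eight of ten pairs the gap moves by 0.6 kcal/mol at most; among the 278 pairs with a called gap in the gas phase the order is the same in the conductor-like model of toluene for 253, the other way round for none and too close to call for 25; this pair is among those counted. Should a further pair of this class come up, the gap in the gas phase carries over to the conductor-like model of toluene as it is, within 0.6 kcal/mol in eight cases of ten; a barrier by itself moves by 0.8 kcal/mol in the median, at least twice as far as a gap (0.3 kcal/mol); how true the continuum model is lies outside these numbers. The gap of this pair moves by 0.1 kcal/mol, which lies within the 0.6 kcal/mol of eight in ten; and the order stands: the lower barrier is the methoxymethyl member's in the gas phase and in the conductor-like model of toluene.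

How often such an estimate holds was counted on some computed cases of the class; for further cases it may hold less often.

On the same geometries the more reliable ωB97M-V/def2-TZVP gives gas-phase barriers of 19.1 kcal/mol for the cyanomethyl member and 18.1 kcal/mol for the methoxymethyl member.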